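What barrier belongs to the step `C/[CH:8]=[CH:5]/[CH:9]=[CH2:7].COC[C:1](C)=[S:6]>>COC[C@:1]1(C)[CH2:7][CH:9]=[CH:5][C@@H:8](C)[S:6]1` in two kinds of calculation, and what does it say for a next step of its kind? On the thione `COC[C:1](C)=[S:6]`, the reacting carbon C1 bears a methyl group and a methoxymethyl group, and S6 is bonded to C1 alone. On the diene `[CH2:7]=[CH:9]/[CH:5]=[CH:8]/C`, the end carbon C8 bears a methyl group and one hydrogen, the other end, C7, is a methylene end, and the inner carbons C5 and C9 each bear one hydrogen. The step drawn here, read from left to right, is a hetero-Diels-Alder reaction of a diene with a thiocarbonyl compound. Two bonds form: C7-C1 forms between the methylene end and the thiocarbonyl carbon, and C8-S6 forms between the methyl-bearing end and sulfur. C1-S6 drops to a single bond, C7-C9 and C5-C8 each drop to a single bond, and C9-C5 rises to a double bond. The transition state is exo, with the methoxymethyl group as the reference group. New in the product is a six-membered ring holding sulfur: C1 now bears S6 and C7 along with its two groups, and C8 bears S6 along with its methyl group and hydrogen. Geometries from B3LYP-D3(BJ)/def2-SVP; on them electronic energies in the gas phase, barriers from the separated molecules. This step's barrier reads 16.7 kcal/mol at B3LYP/def2-SVP and 5.5 kcal/mol at B3LYP-D3(BJ)/def2-SVP, a move by -11.2 kcal/mol. The median move among 148 steps of its class computed alike is -12.4 kcal/mol; the middle eight tenths reach from -14.7 kcal/mol to -9.6 kcal/mol: this step lies inside that span. The rule to carry over to a next step of this class computed alike: barrier at B3LYP/def2-SVP plus the class's median gives the barrier at B3LYP-D3(BJ)/def2-SVP, within 2.8 kcal/mol for eight of ten or more of the steps counted. With no median added, this step's two barriers, 16.7 kcal/mol and 5.5 kcal/mol, are 11.2 kcal/mol apart; the sum comes to 4.3 kcal/mol with the median, 1.2 kcal/mol away: within the allowance. This step is not among the 148 steps counted.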